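The drawing comes first: `CCC(CC)CN1C(=O)S/C(=C\c2cc(N)c(OC[CH:1]=[CH2:2])[c:5]c2)C1=O>>CCC(CC)CN1C(=O)S/C(=C\c2cc(N)c3[c:5](c2)[CH2:2][CH:1]CO3)C1=O`. C5 is a ring carbon with no hydrogen, and it carries the unpaired electron. Its neighbour on the ring bears the allyl ether oxygen. The amino group sits on the next ring carbon beyond that oxygen-bearing carbon. Opposite the oxygen-bearing carbon, the ring carries an alkene linked to a ring of five atoms with sulfur and two carbonyl groups. On the allyl group, C2 is the terminal methylene and C1 is its neighbour in the double bond. What happens here is a closure of a six-membered ring by an aryl radical at an allyl group. The new bond is C2-C5, and C2-C1 becomes a single bond. In the product the unpaired electron sits on C1.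

From the structures one would expect a very reactive aryl radical. The forecaster reasoned that the unpaired electron sat in an orbital unstabilised by the ring pi system. Turning a carbon-carbon pi bond into a strong bond to an aryl carbon should release much energy, so the transition state should be early, with a long forming bond and little distortion of the alkene. The forecaster expected the short tether to cost some energy and to tighten the forming bond slightly. Freezing the rotations of the allyl chain was expected to add to the barrier in free energy.

The saddle point has C2-C5 measuring 2.30 Å at the transition state, and the product has C2-C5 at 1.51 Å at the product end of the path. The blind guess of 2.29 Å for C2-C5 at the transition state ended up 0.01 Å too short. For the alkene bond, the computation gives C2-C1 of length 1.32 Å at the path's start, a C2-C1 distance of 1.34 Å in the transition state and a C2-C1 distance of 1.48 Å at the end of the path.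

Now the energies. The zero is the reactant-side minimum, with gas-phase free energy (298 K, 1 atm, Grimme's treatment of low modes). The neural network potential OrbMol v2 yielded both energies and geometries. The climb comes out as an 8.8 kcal/mol barrier. The blind guess of 8.0 kcal/mol for the barrier turned out 0.8 kcal/mol too low. The step closes with a reaction energy of -36.6 kcal/mol, between the two end minima. The barrier rests on a single initial conformer. The potential was trained to match ωB97M-V/def2-TZVPD.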